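`C[C:3]#[N+:8][CH2-:9].N#CC[N:5]=[CH2:2]`

Both reactions start from the same molecule, `[CH2:2]=[N:5]CC#N`, whose methylene end C2 carries a double bond to N5. Both partners share one reacting frame as well: a methylene end C9 on N8, and N8 triply bonded to C3. Each product holds a five-membered ring made of C2, C3, N5, N8 and C9. The methyl reaction is drawn `C[C:3]#[N+:8][CH2-:9].N#CC[N:5]=[CH2:2]>>C[C:3]1=[N:8][CH2:9][N:5](CC#N)[CH2:2]1`, and the hydrogen reaction `[CH:3]#[N+:8][CH2-:9].N#CC[N:5]=[CH2:2]>>N#CC[N:5]1[CH2:9][N:8]=[CH:3][CH2:2]1`. In each, two bonds form, C3-C2 and C9-N5, while C2-N5 drops to a single bond and C3-N8 to a double bond.

What, then, is changed? The one difference is the group on C3: the methyl group in `[CH2-:9][N+:8]#[C:3]C`, a hydrogen in `[CH:3]#[N+:8][CH2-:9]`. C3 is itself an atom that gains a bond, as C3-C2 forms there. C9 stands at the other end of the partner, with N8 between the two. Two questions are open. How does the group on C3 alter the barrier? And which of the two new bonds looks different at the saddle point, the one at C3 or the one at C9?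

The barrier comes next. Throughout, barriers are counted from the separated molecules; unless something else is named they are given in electronic energy, in the gas phase, at ωB97M-V/def2-TZVP//B3LYP-D3(BJ)/def2-SVP. Going from the hydrogen member to the methyl member lowers the barrier in electronic energy above the separated molecules at ωB97M-V/def2-TZVP//B3LYP-D3(BJ)/def2-SVP in the gas phase by 2.2 kcal/mol, from 3.0 kcal/mol to 0.8 kcal/mol. For comparison, the barrier in electronic energy above the separated molecules at B3LYP-D3(BJ)/def2-SVP in the gas phase for the methyl member, -2.4 kcal/mol, is lower than that for the hydrogen member, 0.2 kcal/mol.

Now the transition states, beginning at C3, the atom that bears the group. How long is C3-C2 in each member, how far have the forming bonds come, and how evenly? Bond orders are Wiberg bond orders in the IAO basis, at B3LYP-D3(BJ)/def2-SVP. Set side by side, the two members are about the same in the C3-C2 distance, the mean share of their change in bond order that the two forming bonds have made and the synchronicity, all at the transition state.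

What of the other new bond, the one at C9? For this bond, C9-N5 at the transition state of the hydrogen member, 2.51 Å, is shorter than that bond at the transition state of the methyl member, 2.61 Å.

Where do these saddle points stand along the path? In the calculation, the transition state is early in both members.

And where does each step end? The reaction energy in electronic energy between the separate, relaxed molecules of the two sides at ωB97M-V/def2-TZVP//B3LYP-D3(BJ)/def2-SVP in the gas phase for the methyl member, -71.3 kcal/mol, is lower than that for the hydrogen member, -68.6 kcal/mol.

Does the barrier go along with the C9-N5 distance at the transition state?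

In this pair the lower barrier in electronic energy above the separated molecules at ωB97M-V/def2-TZVP//B3LYP-D3(BJ)/def2-SVP in the gas phase goes with the longer C9-N5 distance at the transition state.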